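`N#CC/[CH:3]=[S+:4]/[O-:9].FC(F)(F)[C:2]#[CH:8]>>N#CC[C@@H:3]1[S:4][O:9][CH:8]=[C:2]1C(F)(F)F`

`N#CC/[CH:3]=[S+:4]/[O-:9].CC(C)(C)[C:2]#[CH:8]>>CC(C)(C)[C:2]1=[CH:8][O:9][S:4][C@@H:3]1CC#N`

Each of the two reactions drawn here, read from left to right, is a 1,3-dipolar cycloaddition of a sulfine (a thiocarbonyl oxide) to an alkyne.

The single change between the two structures lies in the alkyne: the trifluoromethyl member carries a trifluoromethyl group on C2, and the tert-butyl member carries a tert-butyl group on that same atom. The sulfine is identical in both reactions. In it, C3 is doubly bonded to S4, which bears a formal positive charge and is joined to O9, which bears a formal negative charge; C3 also holds a hydrogen and a cyanomethyl group. Each alkyne is terminal, with C2 triply bonded to C8 and a hydrogen on C8. In both reactions two bonds form, C3-C2 and O9-C8, and none breaks as drawn. C3-S4 drops to a single bond, and C2-C8 becomes a double bond. The varied group stands directly on C2, a reacting atom that gains a new bond. Each product is a neutral five-membered ring of C3, S4, O9, C8 and C2, with a double bond between C2 and C8, the varied group on C2, and the cyanomethyl group on C3, now a stereocentre.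

Both media use one set of geometries, optimised in the gas phase; gaps of 1.0 kcal/mol or less are left uncalled; all barriers here are electronic energies from one level, B3LYP-D3(BJ)/def2-SVP; for either member a barrier is the height above the separated molecules.

The trifluoromethyl member's barrier stands at 5.6 kcal/mol and the tert-butyl member's at 13.7 kcal/mol in the gas phase: the two lie 8.1 kcal/mol apart, and the trifluoromethyl member has the lower barrier.

In a conductor-like polarizable continuum model of toluene, the trifluoromethyl member has a barrier of 7.6 kcal/mol and the tert-butyl member one of 15.6 kcal/mol: the two lie 8.0 kcal/mol apart, and the trifluoromethyl member has the lower barrier.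

Going from the gas phase to the conductor-like model of toluene, the barrier of the trifluoromethyl member moves by +2.0 kcal/mol, that of the tert-butyl member by +1.9 kcal/mol; the gap, the tert-butyl member's barrier less the trifluoromethyl member's, goes from +8.1 kcal/mol to +8.0 kcal/mol: a move of 0.1 kcal/mol.

With 562 pairs of 457 reactions of this class counted, a gap moves by 0.2 kcal/mol in the median where a barrier moves by 1.6 kcal/mol (sizes alone), and by 0.5 kcal/mol or less in eight pairs of ten; where the gap is called in the gas phase, in 276 pairs, the order holds in the conductor-like model of toluene in 243, turns in none and is too close to call in 33; this pair is one of those counted.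

When a further pair of the class is taken up, the gap in the conductor-like model of toluene is usually found within 0.5 kcal/mol of the gap in the gas phase; a single barrier is another matter: its median move, 1.6 kcal/mol, is at least twice the gap's, 0.2 kcal/mol; what is counted is what the change of medium does to a pair's gap, not the error of the continuum model.

With 0.1 kcal/mol, the move of this pair's gap lies within the allowance of 0.5 kcal/mol; the pair's order holds: the trifluoromethyl member has the lower barrier in the gas phase and in the conductor-like model of toluene.

How often such an estimate holds was counted on some computed cases of the class; for further cases it may hold less often.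

A basis as small as def2-SVP describes oxidised sulfur poorly. B3LYP-D3(BJ)/def2-SVP puts the gas-phase barriers too low: on the same geometries ωB97M-V/def2-TZVP gives 16.4 kcal/mol for the trifluoromethyl member and 24.6 kcal/mol for the tert-butyl member.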